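`C[C:9]#[N+:2][CH2-:3].COC(=O)O[CH:6]=[CH2:7]`

Bonds C9-C7 and C3-C6 have to be made, and none has to be broken outright, in `C[C:9]#[N+:2][CH2-:3].COC(=O)O[CH:6]=[CH2:7]>>COC(=O)O[C@H:6]1[CH2:3][N:2]=[C:9](C)[CH2:7]1`. The step drawn here, read from left to right, is a 1,3-dipolar cycloaddition of a nitrile ylide to an alkene.

What does each molecule bring to these bonds? The ylide offers three reacting atoms in a chain. C9 carries a methyl group and a triple bond to N2, N2 carries the formal positive charge, and C3 is a methylene end with the formal negative charge. The alkene offers two carbons. C6 carries one hydrogen and the oxygen of a methyl carbonate group, and C7 is a methylene end.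

Which end meets which? C9 bonds to C7, and C3 bonds to C6, the carbon with the carbonate oxygen. C7-C6 drops to a single bond, and N2 keeps a double bond to C9.

What is new in the product? It holds a five-membered ring with one nitrogen and no formal charges. C6 is now a drawn stereocentre in that ring, and it bears the carbonate oxygen.

Geometries from B3LYP-D3(BJ)/def2-SVP; on them electronic energies in the gas phase, barriers from the separated molecules. From B3LYP-D3(BJ)/def2-SVP to B3LYP-D3(BJ)/def2-TZVP this step's barrier goes from 3.2 kcal/mol to 4.9 kcal/mol: by +1.7 kcal/mol. In its class the 250 steps computed alike have a median move of +1.9 kcal/mol; eight of ten moves range from +1.4 kcal/mol to +2.6 kcal/mol: this step lies inside that span. On a next step computed alike the B3LYP-D3(BJ)/def2-SVP barrier and the class's median together estimate the barrier that B3LYP-D3(BJ)/def2-TZVP would give, allowance 0.7 kcal/mol: eight of ten or more of the counted steps lay inside. The bare distance between this step's two barriers is 1.7 kcal/mol; the sum with the median, 5.1 kcal/mol, is 0.2 kcal/mol off, within the allowance. This step is itself among the 250 steps counted.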